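`CC[C@H:8]([CH2:1]C(F)(F)F)[O:6][C:5](SC)=[S:4]`

When the group on C1 is exchanged, what becomes of the barrier of this elimination, and which bonds at the transition state respond?

The trifluoromethyl member is drawn as `CC[C@H:8]([CH2:1]C(F)(F)F)[O:6][C:5](SC)=[S:4]>>CC/[CH:8]=[CH:1]/C(F)(F)F.CS[C:5](=[O:6])[SH:4]`, and the 1,3-dioxolan-2-yl member as `CC[C@@H:8]([CH2:1]C1OCCO1)[O:6][C:5](SC)=[S:4]>>CC/[CH:8]=[CH:1]/C1OCCO1.CS[C:5](=[O:6])[SH:4]`. The two reactions differ in that one group: the ethyl group on C8 and the chain O6, C5, S4 are common to both. In each, H1-S4 forms, H1-C1 breaks and C8-O6 breaks. As drawn, C1-C8 rises to a double bond, O6-C5 rises to a double bond and C5-S4 drops to a single bond. At the transition state the reacting atoms H1, C1, C8, O6, C5 and S4 form a ring of six atoms. The varied group stands on C1, an atom that gives up its bond to H1 and is joined to C8. Does the exchange reach H1-C1, on the very carbon that carries the group? Does it reach H1-S4, the new bond to that same hydrogen? And what of C8-O6, which starts at the neighbour of C1?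

The barriers come first. Unless something else is named, barriers are counted from the reactant at its lowest located minimum and given in electronic energy, in the gas phase, at ωB97M-V/def2-TZVP//B3LYP-D3(BJ)/def2-SVP. From the trifluoromethyl member to the 1,3-dioxolan-2-yl member the barrier in electronic energy above the reactant at its lowest located minimum at ωB97M-V/def2-TZVP//B3LYP-D3(BJ)/def2-SVP in the gas phase goes down by 2.8 kcal/mol, from 42.0 kcal/mol to 39.2 kcal/mol.

Now the transition states, where bond orders are Wiberg bond orders in the IAO basis, at B3LYP-D3(BJ)/def2-SVP. The bond on the carbon bearing the group is the place to start, and the share of its change in bond order that H1-C1 has made at the transition state of the 1,3-dioxolan-2-yl member, 37%, is smaller than that at the transition state of the trifluoromethyl member, 44%. Then comes the new bond to the same hydrogen: the share of its change in bond order that H1-S4 has made at the transition state of the trifluoromethyl member, 41%, is larger than that at the transition state of the 1,3-dioxolan-2-yl member, 31%. How do the bonds stand against one another inside each member? At the transition state of the trifluoromethyl member, H1-C1 and H1-S4 are about equally far along. At the transition state of the trifluoromethyl member, C8-O6 is further along than H1-C1, and at the transition state of the 1,3-dioxolan-2-yl member, C8-O6 is further along than H1-C1. Set against the new bond, C8-O6 is further along than H1-S4 at the transition state of the trifluoromethyl member, and C8-O6 is further along than H1-S4 at the transition state of the 1,3-dioxolan-2-yl member.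

What of the three bonds as a set, and of C8-O6 on its own? The two members are about the same in the mean share of their change in bond order that the three forming and breaking bonds have made and the share of its change in bond order that C8-O6 has made, all at the transition state. How evenly do the bonds change? The synchronicity at the transition state of the trifluoromethyl member, 0.83, is larger than that at the transition state of the 1,3-dioxolan-2-yl member, 0.72. As for the place of the saddle point on the path, the transition state is central in both members.

Where does the step end? The reaction energy in electronic energy between the separate, relaxed molecules of the two sides at ωB97M-V/def2-TZVP//B3LYP-D3(BJ)/def2-SVP in the gas phase for the 1,3-dioxolan-2-yl member, 15.6 kcal/mol, is higher than that for the trifluoromethyl member, 14.3 kcal/mol.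

Beside the opening pair of barriers stands a second pair, and the barrier in electronic energy above the reactant at its lowest located minimum at B3LYP-D3(BJ)/def2-SVP in the gas phase for the 1,3-dioxolan-2-yl member, 32.6 kcal/mol, is lower than that for the trifluoromethyl member, 37.4 kcal/mol.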